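In `CC(=O)/[CH:2]=[N+:4](\C)[CH2-:5].N#CC[CH:3]=[CH2:8]>>CC(=O)[C@H:2]1[N:4](C)[CH2:5][C@H:3](CC#N)[CH2:8]1`, an acetyl group sits on C2, a methyl group on N4 and a cyanomethyl group on C3, and C5 and C8 are methylene carbons that carry no substituent. The step drawn here, read from left to right, is a 1,3-dipolar cycloaddition of an azomethine ylide to an alkene. The ylide `CC(=O)/[CH:2]=[N+:4](\C)[CH2-:5]` is a chain of three atoms, C2, N4 and C5. C2 carries one hydrogen besides its acetyl group and is drawn doubly bonded to N4, which bears the methyl group and the formal positive charge. C5 carries two hydrogens and the formal negative charge, and is drawn singly bonded to N4. The acetyl group is joined to C2 through its carbonyl carbon, so a carbon-oxygen double bond stands next to that reacting atom. The alkene `N#CC[CH:3]=[CH2:8]` has its double bond between C3 and C8. C3 carries one hydrogen and the cyanomethyl group, whose methylene links it to the cyano group, and C8 carries two hydrogens. Two new bonds join the partners: C2-C8 forms between the acetyl-bearing end of the ylide and the unsubstituted end of the alkene, and C5-C3 forms between the methylene end of the ylide and the substituted alkene carbon. C8-C3 drops to a single bond, and so does C2-N4. The product `CC(=O)[C@H:2]1[N:4](C)[CH2:5][C@H:3](CC#N)[CH2:8]1` holds a new five-membered ring. In it C2 bears the acetyl group, C3 the cyanomethyl group and N4 the methyl group, no atom carries a formal charge, and C2 and C3 are stereocentres. Electronic energies in the gas phase, barriers from the complex of the two partners; both levels on geometries from B3LYP-D3(BJ)/def2-SVP. At B3LYP-D3(BJ)/def2-SVP the saddle point lies 1.3 kcal/mol below the separated molecules and above the complex to which they first bind, 7.3 kcal/mol below them: the barriers here count from that complex. Keep basis-set superposition in mind: with a double-zeta basis, partners that sit close use each other's basis functions, so the complex and the saddle point both come out a few kcal/mol too low relative to the separated molecules. This step's barrier reads 6.0 kcal/mol at B3LYP-D3(BJ)/def2-SVP and 7.8 kcal/mol at ωB97M-V/def2-TZVP, a move by +1.8 kcal/mol. Its class, 308 steps computed alike, has a median of +1.5 kcal/mol for that change, with eight of ten from +0.4 kcal/mol to +2.5 kcal/mol: this step lies inside that span. Add the class's median to a barrier at B3LYP-D3(BJ)/def2-SVP: in eight of ten or more of these steps the sum lay within 1.1 kcal/mol of the barrier at ωB97M-V/def2-TZVP; on a next step of the class allow for as much. This step's own sum, 7.5 kcal/mol, misses its barrier at ωB97M-V/def2-TZVP by 0.3 kcal/mol: within the allowance; with nothing added the two barriers lie 1.8 kcal/mol apart; this step is one of the 308 steps counted.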